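Two cyclohexenes that carry different groups on the same alkene carbon meet one small partner, `[CH:2]#[N+:7][NH-:4]`. The acetoxymethyl member uses `CC(=O)OC[C:5]1=[CH:1]CCCC1`, and the methoxycarbonyloxy member uses `COC(=O)O[C:5]1=[CH:1]CCCC1`. As drawn, the first reaction is `[CH:2]#[N+:7][NH-:4].CC(=O)OC[C:5]1=[CH:1]CCCC1>>CC(=O)OC[C@:5]12CCCC[C@H:1]1[CH:2]=[N:7][NH:4]2` and the second is `[CH:2]#[N+:7][NH-:4].COC(=O)O[C:5]1=[CH:1]CCCC1>>COC(=O)O[C@:5]12CCCC[C@H:1]1[CH:2]=[N:7][NH:4]2`. Two bonds form, C2-C1 and N4-C5, while C1-C5 drops to a single bond and C2-N7 drops from a triple to a double bond. In both members C1 carries a hydrogen and C5 carries the group that varies. The change sits directly on an atom that gains a bond. In the acetoxymethyl member a methylene carbon stands on C5 and links it to the ester oxygen. In the methoxycarbonyloxy member an oxygen stands on C5 itself, and that oxygen bears the carbonyl carbon of the carbonate.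

From the structures one would expect the acetoxymethyl group to behave like a plain alkyl group toward the double bond. The forecaster thought that the oxygen on C5 of the other member would still conjugate into the double bond. That oxygen was expected to raise the occupied orbital of the alkene and to concentrate electron density at C1. To the forecaster, such a polarised alkene would suit the electrophilic carbon end of the small partner. The forecaster judged the oxygen link to be slimmer at C5 than a methylene bearing an ester. The forecaster concluded that the methoxycarbonyloxy member would have the lower barrier, and it guessed the size of the gap.

Unless something else is named, barriers are counted from the separated molecules and given in electronic energy, in the gas phase, at ωB97M-V/def2-TZVP//B3LYP-D3(BJ)/def2-SVP. The blind forecast that the methoxycarbonyloxy member would have the lower barrier does not hold: the barrier in electronic energy above the separated molecules at ωB97M-V/def2-TZVP//B3LYP-D3(BJ)/def2-SVP in the gas phase for the acetoxymethyl member, 9.1 kcal/mol, is lower than that for the methoxycarbonyloxy member, 10.8 kcal/mol. As for the size of the gap, the blind forecast of 2.5 kcal/mol for the gap by which the methoxycarbonyloxy member would lie below the other, both barriers taken in electronic energy above the separated molecules at ωB97M-V/def2-TZVP//B3LYP-D3(BJ)/def2-SVP in the gas phase, came out 4.2 kcal/mol too large. In the calculation, the barrier in electronic energy above the separated molecules at ωB97M-V/def2-TZVP//B3LYP-D3(BJ)/def2-SVP in the gas phase of the methoxycarbonyloxy member lies 1.7 kcal/mol above that of the acetoxymethyl member.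

For the transition states, by bond order is meant the Wiberg bond order in the IAO basis, by charge the IAO charge, at B3LYP-D3(BJ)/def2-SVP. The transition state is early in both members. The varied group stands on C5. The atom to ask about next is C5 itself. Here the charge on C5 at the transition state of the methoxycarbonyloxy member, 0.19 e, is more positive than that at the transition state of the acetoxymethyl member, 0.00 e. For the other reacting atoms and the forming bonds, the two members are about the same in the mean share of their change in bond order that the two forming bonds have made, the charge on C2, the charge on N4, the charge on C1 and the synchronicity, all at the transition state.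

Where the step ends is the next question. The reaction energy in electronic energy between the separate, relaxed molecules of the two sides at ωB97M-V/def2-TZVP//B3LYP-D3(BJ)/def2-SVP in the gas phase for the acetoxymethyl member, -68.2 kcal/mol, is higher than that for the methoxycarbonyloxy member, -74.7 kcal/mol. One last pair of barriers remains. The barrier in electronic energy above the separated molecules at B3LYP-D3(BJ)/def2-SVP in the gas phase for the acetoxymethyl member, 4.0 kcal/mol, is lower than that for the methoxycarbonyloxy member, 7.4 kcal/mol.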